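`[CH:2]#[N+:9][O-:5].FC(F)(F)Oc1ccc([C:4]#[N:8])cc1`

Five atoms make up the ring in which the bonds change, C2, N9, O5, C4 and N8, and the reaction as drawn carries them as labels: `[CH:2]#[N+:9][O-:5].FC(F)(F)Oc1ccc([C:4]#[N:8])cc1>>FC(F)(F)Oc1ccc(-[c:4]2[o:5][n:9][cH:2][n:8]2)cc1`. As drawn, from left to right, this step is a 1,3-dipolar cycloaddition of a nitrile oxide to a cyano group. Two molecules stand on the left side. One is `[CH:2]#[N+:9][O-:5]`, the parent nitrile oxide, a chain of three heavy atoms: C2 is triple-bonded to N9, and N9 is bonded to O5. N9 has a formal positive charge and O5 a formal negative charge, and C2 carries a hydrogen atom. The other is `[N:8]#[C:4]c1ccc(OC(F)(F)F)cc1`, a benzonitrile: its cyano group, with C4 triple-bonded to N8, stands on a benzene ring, and para to that group the ring has a trifluoromethoxy group. One molecule stands on the right side, `FC(F)(F)Oc1ccc(-[c:4]2[n:8][cH:2][n:9][o:5]2)cc1`, an oxadiazole that holds all five labelled atoms in its ring, with the para-substituted benzene ring on C4. Two bonds are new on the product side. C2-N8 forms between the carbon of the nitrile oxide and the nitrogen of the cyano group, and O5-C4 forms between the oxygen of the nitrile oxide and the carbon of the cyano group. C2-N9 and N8-C4, triple bonds on the left side, are ring bonds on the right side, each a double bond in the ring as written with localised bonds. The formal charges on N9 and O5 are gone in the product as drawn.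

The class is one in which two molecules become one; everything here is at B3LYP-D3(BJ)/def2-SVP in the gas phase, the geometries and harmonic frequencies too; each reaction energy is the difference between the separate, relaxed molecules of the two sides: what the product side has, less what the reactant side has; each species counts as an ideal gas at 1 atm, 298.15 K. The correction of this step is +17.8 kcal/mol: its reaction energy is -57.7 kcal/mol in electronic energy and -39.9 kcal/mol in free energy. Two molecules end as one, so free motion has turned into vibration: the entropy term alone comes to +14.3 kcal/mol; zero-point energy and thermal enthalpy make up the other +3.5 kcal/mol of the correction. For the 22,021 computed steps of whatever class in which two molecules become one, the largest with 28 non-hydrogen atoms, the corrections have their median at +18.1 kcal/mol; +16.1 kcal/mol to +19.7 kcal/mol holds four in five; where no class is known, add 18.1 kcal/mol to the electronic reaction energy and keep a margin of 2.0 kcal/mol. That margin comes from the classes counted, most of them cycloadditions, and does not hold for every class: many steps that join two molecules add only about 15 kcal/mol. In this one class 66 steps are counted: median correction +17.4 kcal/mol, four fifths of them between +16.2 kcal/mol and +18.4 kcal/mol; the step told here stands inside that range. The class's rule gives a further step's reaction energy in free energy as its electronic reaction energy plus 17.4 kcal/mol, give or take 1.2 kcal/mol (how far that range reaches from its median); the two margins come from how far the corrections scatter; the error of the level itself is in neither. On this step, by the count of molecules alone, -57.7 kcal/mol plus 18.1 kcal/mol gives -39.6 kcal/mol, 0.3 kcal/mol from the computed -39.9 kcal/mol: inside the count's margin of 2.0 kcal/mol. With the class known, -57.7 kcal/mol plus 17.4 kcal/mol comes to -40.3 kcal/mol, which leaves 0.4 kcal/mol to the computed -39.9 kcal/mol, inside the class's margin of 1.2 kcal/mol; here the coarser rule comes nearer.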